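The forecaster could see two drawn structures, the product and the bonds that change, and no number from any calculation. To fix names, partner A is `C=CC[N+:4](=[CH2:9])[O-:8]`, which bears N4, O8 and C9, and partner B is `[CH:7]#[C:6]OC`, which bears C6 and C7. The whole step, with labels, is `C=CC[N+:4](=[CH2:9])[O-:8].CO[C:6]#[CH:7]>>C=CC[N:4]1[CH2:9][C:6](OC)=[CH:7][O:8]1`. As drawn, partner A carries a formal positive charge on N4 and a formal negative charge on O8, and C9 is an unsubstituted methylene end. Partner B has a methoxy group on C6, while C7 is the terminal carbon of the triple bond. The C9-C6 bond forms and the O8-C7 bond forms, so a ring closes. The product ring as drawn has five atoms, with the methoxy group still on C6.

The forecaster reasoned that the methoxy group polarizes the triple bond. It thought that the pairing of ends asked for here would be the electronically mismatched one. The barrier should therefore sit somewhat above that of a matched pairing, but the forecaster judged that it would stay in the ordinary range for additions of this kind. The forecaster expected the two new contacts to be uneven in length at the top of the climb. The carbon-carbon contact should be the closer one, and the carbon-oxygen contact should be the longer one. The forecaster argued that trading pi bonds for two new sigma bonds would release much energy, so the top should come early, with both new bonds expected to be still long.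

Now the geometry of the saddle point. The optimised structure has a C9-C6 distance of 2.12 Å at the transition state. On that carbon-carbon contact, the forecast of 2.15 Å for C9-C6 is 0.03 Å longer than the calculated value and counts as a hit. The other contact comes out as an O8-C7 distance of 2.26 Å. The forecast of 2.35 Å for O8-C7 is 0.09 Å longer than the calculated value and counts as a hit. For scale, the finished ring shows a C9-C6 distance of 1.50 Å at the product end of the path and an O8-C7 distance of 1.37 Å.

Lengths are one gauge of how far the bonds have come; bond orders are another. A word on terms: bond orders are Wiberg bond orders in the IAO basis and charges are IAO charges, at B3LYP-D3(BJ)/def2-SVP. By that gauge, C9-C6 has covered 35% of the way to its product bond order at the transition state, and O8-C7 has covered 25% of the way to its product bond order. On average the two forming bonds stand at 30% of their change in bond order. Regarding the place of the saddle point on the path, the blind forecast that the transition state would be early holds: this is an early transition state.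

What remains is the height of the climb. The convention: unless something else is named, an energy here is an electronic energy at ωB97M-V/def2-TZVP on geometries from B3LYP-D3(BJ)/def2-SVP in the gas phase, and a barrier is counted from the separated molecules. The end point of the reaction lies at a reaction energy in electronic energy between the separate, relaxed molecules of the two sides at ωB97M-V/def2-TZVP//B3LYP-D3(BJ)/def2-SVP in the gas phase that comes to -55.1 kcal/mol. For the climb itself the calculation finds a 13.6 kcal/mol barrier in electronic energy above the separated molecules at ωB97M-V/def2-TZVP//B3LYP-D3(BJ)/def2-SVP in the gas phase. Against this number, the blind forecast of 16.5 kcal/mol for the barrier in electronic energy above the separated molecules at ωB97M-V/def2-TZVP//B3LYP-D3(BJ)/def2-SVP in the gas phase lies 2.9 kcal/mol over the calculated value.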